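`C[C:1](O[C:5](N)=[C:9](C)C)=[O:2]`

Four atoms make up the ring of reacting atoms at the saddle point: C1, O2, C9 and C5. In the starting molecule `C[C:1](O[C:5](N)=[C:9](C)C)=[O:2]` they belong to two double bonds, the carbonyl group C1-O2 of the acetate and the alkene C5-C9, and an ester oxygen links C1 to C5.

What has to happen to reach `C[C@:1]12O[C@@:5]1(N)[C:9](C)(C)[O:2]2`? C5-C1 forms and C9-O2 forms. C5-C9 drops to a single bond, and C1-O2 drops to a single bond as well. The amino group stays on C5, the two methyl groups stay on C9, and C1 keeps its methyl group.

What does the product look like as drawn? C1, C5 and the former ester oxygen now close a ring of three atoms. C1, C5, C9 and O2 close a ring of four, and the two rings share C5-C1.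

How are the energies counted? For everything below, barriers are counted from the minimum at the reactant end of the path; unless something else is named they are given in electronic energy, in the gas phase, at B3LYP-D3(BJ)/def2-SVP. The saddle point and the minima on both sides were optimised at that level, and every other level is a single point on those structures.

How high is the climb, and what does each level make of it? With the geometries held, keeping the structures of the saddle point and of the minima on both sides as B3LYP-D3(BJ)/def2-SVP gave them, the barrier in electronic energy above the minimum at the reactant end of the path in the gas phase is 83.2 kcal/mol at B3LYP-D3(BJ)/def2-SVP, 84.7 kcal/mol at B3LYP/def2-SVP, 84.0 kcal/mol at M06-2X/def2-TZVP and 80.9 kcal/mol at ωB97M-V/def2-TZVP.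

What separates the two ends of the path? The geometry's own level yields a 44.2 kcal/mol reaction energy in electronic energy between the minima at the two ends of the path at B3LYP-D3(BJ)/def2-SVP in the gas phase. Leaving out the dispersion term leads to a 44.8 kcal/mol reaction energy in electronic energy between the minima at the two ends of the path at B3LYP/def2-SVP//B3LYP-D3(BJ)/def2-SVP in the gas phase. Next stands a 38.6 kcal/mol reaction energy in electronic energy between the minima at the two ends of the path at M06-2X/def2-TZVP//B3LYP-D3(BJ)/def2-SVP in the gas phase. The fourth value is a 37.3 kcal/mol reaction energy in electronic energy between the minima at the two ends of the path at ωB97M-V/def2-TZVP//B3LYP-D3(BJ)/def2-SVP in the gas phase.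

What does the dispersion term do to the barrier? At B3LYP-D3(BJ)/def2-SVP, in electronic energy, the D3(BJ) dispersion term lowers the barrier, counted from the minimum at the reactant end of the path, by 1.5 kcal/mol.

Which way does each remaining level shift the barrier against the geometry's own level? In electronic energy in the gas phase, the change from B3LYP-D3(BJ)/def2-SVP to M06-2X/def2-TZVP//B3LYP-D3(BJ)/def2-SVP moves the barrier, counted from the minimum at the reactant end of the path, by 0.8 kcal/mol, which counts as about the same. In electronic energy in the gas phase, the change from B3LYP-D3(BJ)/def2-SVP to ωB97M-V/def2-TZVP//B3LYP-D3(BJ)/def2-SVP lowers the barrier, counted from the minimum at the reactant end of the path, by 2.3 kcal/mol.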